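The groups beside the axis come first. In case A, `c1c(c(Br)cc(c1)F)[C@H]1N=C(c2sccn2)N2C[CH2:2][N:3]([C:6](=[O:4])[CH3:1])[CH2:5]C2=C1C(=O)OCC`, C6 carries methyl C1 and oxygen O4, and N3 carries the methylene carbons C2 and C5. C2 leads on to another methylene, and C5 leads to a ring carbon of the fused core. In case B, `FC(F)(F)c1ncn(n1)-c1ncc(OC)c2c1[nH]c[c:12]2[C:13](=O)[C:7](=[O:10])[N:8]1[CH2:11]Cc2c(cccc2[CH2:9]1)-c1ncccc1`, C7 carries oxygen O10 and a ketone carbon, C13, and N8 carries the methylene carbons C9 and C11. C9 sits on a benzene ring, and C11 leads on to another methylene. C13 attaches to C12 of a fused bicyclic core.

I see the same frame at both axes. Each nitrogen sits in a six-membered ring, and each holds two methylene carbons. The difference at the moving part is the third group on the carbonyl carbon: a methyl in one drawing, a second carbonyl in the other. In each the step is a rotation about the bond from carbon to nitrogen of a tertiary amide. I note where my numbers come from. Both geometries and energies were obtained with OrbMol v2, which is a neural network potential.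

I begin with case A and follow the flanking carbons. Before the turn C2 of case A stands on the side of O4, and after the turn C5 does. I track the angles next. At the transition state the dihedral angle O4-C6-N3-C5 of case A comes to 60°; it is about -170° before the turn and about 0° after the turn. The torsion angle O4-C6-N3-C2 of case A goes from about -5° before the turn to -61° at the saddle and to about 175° after the turn. At the transition state C2 and C5 of case A straddle the carbonyl plane and lean toward O4. Does the axis itself respond? C6-N3 of case A moves from 1.37 Å through 1.45 Å at the saddle to 1.37 Å. C6-O4 of case A reads 1.20 Å in the transition structure, against 1.22 Å before the turn and 1.22 Å after the turn. C6-C1 of case A moves from 1.51 Å through 1.50 Å at the saddle to 1.51 Å. What does the nitrogen do at the top? At the transition state the total of the bond angles around N3 of case A comes to about 330°; it is 358° before the turn and 360° after the turn. Energies now. The measure is gas-phase electronic energy, from the starting minimum. I write down a climb of 15.5 kcal/mol to the saddle point for case A. A single starting conformer stands behind each barrier. The second minimum of case A sits 1.8 kcal/mol above the first, and that leaves a return barrier of case A of 13.7 kcal/mol. A note on my numbers. The potential stands in for ωB97M-V in def2-TZVPD.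

Now I walk through the second drawing in the same order. C11 and C9 of case B trade places: C11 is on the side of O10 before the turn, C9 after the turn. The torsion O10-C7-N8-C11 of case B reads 60° at the saddle point, against about 0° before the turn and about -175° after the turn. At the transition state the torsion angle O10-C7-N8-C9 of case B comes to -68°; it is about -165° before the turn and about 0° after the turn. At the transition state both groups on N8 of case B lean toward O10, one on each face of the carbonyl plane. I check the bonds at the carbonyl carbon. C7-N8 of case B goes from 1.35 Å before the turn to 1.42 Å at the saddle point and to 1.34 Å after the turn. C7-O10 of case B reads 1.20 Å in the transition state, against 1.22 Å before the turn and 1.22 Å after the turn. Before the turn C7-C13 of case B is 1.54 Å, at the saddle point 1.53 Å, after the turn 1.54 Å. The ketone gives me an extra angle to watch. The tilt about C13-C7, counted from flat, of case B reads about 55° in the transition structure, against about 45° before the turn and about 50° after the turn. I return to the nitrogen. The sum of the three bond angles at N8 of case B is 359° before the turn, about 340° in the transition structure and 360° after the turn. I enter a 23.3 kcal/mol barrier for case B. The second minimum of case B sits 2.9 kcal/mol above the first, and I pair it with 20.4 kcal/mol for the reverse step of case B. Each molecule has a single computed transition state here, and more may exist.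

Which of the two climbs is taller? From case A to case B the barrier goes up by 7.8 kcal/mol. I list the remaining groups: a thiazole ring and a phenyl ring with fluorine and bromine in case A, a pyridine ring and a triazole ring in case B. These molecules differ in more than the groups next to the axis.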